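What sits on and next to the reacting atoms? Read it off the reaction as drawn: `O=C[c:6]1ccc[c:1]([O:5][CH2:10][CH:3]=[CH2:7])[cH:4]1>>O=C[C:6]1=CC=C[C:1](=[O:5])[C@H:4]1[CH2:7][CH:3]=[CH2:10]`. On the left you have a benzene ring with two substituents in a meta relationship. C1 carries O5, and O5 carries an allyl chain: C10 is the methylene on the oxygen, then comes C3, then C7, the terminal methylene of the carbon-carbon double bond. C6 carries a formyl group. Between these two substituted carbons lies C4, a ring carbon with one hydrogen and no substituent. As drawn, from left to right, this step is a Claisen-type [3,3]-sigmatropic rearrangement of an allyl vinyl or allyl aryl ether, sulfide or amine.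

Which bonds change, then? Take the chain. O5-C10 breaks and C4-C7 forms, so the chain leaves the oxygen and is joined to the ring through C7, its end remote from the oxygen. Inside the chain, C3-C7 drops to a single bond and C10-C3 rises to a double bond. And on the ring side? C1-O5 rises to a double bond, and C4-C1 and C6-C4 each drop to a single bond. Where do the reacting atoms meet? At the saddle point, C4, C1, O5, C10, C3 and C7 form a ring of six atoms in a boat shape, and C6-C4 lies outside that ring.

What is new in the product, `[CH2:10]=[CH:3][CH2:7][C@@H:4]1[C:1](=[O:5])C=CC=[C:6]1C=O`? It is a cyclohexadienone. O5 is now a ketone oxygen on C1, and C4 now bears its hydrogen and an allyl group, attached through C7 and ending in C10 as the new terminal methylene. Both barriers are electronic energies in the gas phase, counted from the reactant at its lowest located minimum, on geometries from B3LYP-D3(BJ)/def2-SVP. +6.9 kcal/mol: by so much this step's barrier moves from B3LYP-D3(BJ)/def2-SVP, 36.6 kcal/mol, to ωB97M-V/def2-TZVP, 43.5 kcal/mol. Among the 2,091 steps of its class computed alike the median move is +6.1 kcal/mol; between +4.8 kcal/mol and +7.6 kcal/mol lie eight of ten: this step lies inside that span. In eight of ten or more of these steps the class's median, added to the barrier at B3LYP-D3(BJ)/def2-SVP, gave the barrier at ωB97M-V/def2-TZVP to within 1.5 kcal/mol: on a next step of the class computed alike allow for that much. For this step the sum is 42.7 kcal/mol and the barrier at ωB97M-V/def2-TZVP 43.5 kcal/mol: 0.8 kcal/mol apart, within the allowance.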